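I start with what is drawn. The reactant is `C[C:6]1=[CH:1][C:8](C)([CH:5]=O)C1`. It holds a ring of four carbons: C6, C1, C8 and an unlabelled methylene. C6 bears a methyl group and is joined to C1 by a double bond. C1 bears one hydrogen and sits between C6 and C8. C8 is quaternary. It bears a methyl group and the aldehyde carbon C5.

Now the product, `C[C:6]12C[C:8]1(C)[CH:1]2[CH:5]=O`. The aldehyde carbon C5 sits on C1 here. So C8-C5 breaks and C5-C1 forms. The formyl group moves to the neighbouring carbon. C8 is then joined to C6 across the old ring, so C6-C8 forms. C6-C1 drops to a single bond. I read off two rings of three carbons that share C6-C8. Each of C6 and C8 keeps its methyl group.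

At the saddle point the reacting atoms C1, C5, C6 and C8 form a ring of four atoms. The geometries of the saddle point and of the minima on both sides were found at B3LYP-D3(BJ)/def2-SVP. Every other level is a single point on those geometries.

I need a convention for the energies, and here it is: barriers are counted from the minimum at the reactant end of the path; unless something else is named they are given in electronic energy, in the gas phase, at B3LYP-D3(BJ)/def2-SVP.

What is open? How high is the barrier for this step? How does that number differ among these levels? What does the dispersion term do to it?

Shifts come ahead of the barriers. I begin with the dispersion term: at B3LYP-D3(BJ)/def2-SVP, in electronic energy, the D3(BJ) dispersion term moves the barrier, counted from the minimum at the reactant end of the path, by 0.0 kcal/mol, which counts as about the same. Next I turn to the other levels in the order of their names. Set against B3LYP-D3(BJ)/def2-SVP, M06-2X/def2-TZVP//B3LYP-D3(BJ)/def2-SVP lowers the barrier, counted from the minimum at the reactant end of the path, by 6.6 kcal/mol, both in electronic energy in the gas phase. Set against B3LYP-D3(BJ)/def2-SVP, ωB97M-V/def2-TZVP//B3LYP-D3(BJ)/def2-SVP lowers the barrier, counted from the minimum at the reactant end of the path, by 3.6 kcal/mol, both in electronic energy in the gas phase.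

Now the barriers themselves. For this migration of the formyl group, with the saddle point and the minima on both sides kept as optimised at B3LYP-D3(BJ)/def2-SVP, the barrier in electronic energy above the minimum at the reactant end of the path in the gas phase comes to 58.3 kcal/mol at B3LYP-D3(BJ)/def2-SVP, 58.3 kcal/mol at B3LYP/def2-SVP, 51.7 kcal/mol at M06-2X/def2-TZVP and 54.7 kcal/mol at ωB97M-V/def2-TZVP.

The reaction energies get their own paragraph. How does the product stand against the reactant? At the geometry's own level I find a reaction energy in electronic energy between the minima at the two ends of the path at B3LYP-D3(BJ)/def2-SVP in the gas phase that comes to 15.0 kcal/mol. With the dispersion term left out, the calculation has a reaction energy in electronic energy between the minima at the two ends of the path at B3LYP/def2-SVP//B3LYP-D3(BJ)/def2-SVP in the gas phase that comes to 14.4 kcal/mol. Next comes a reaction energy in electronic energy between the minima at the two ends of the path at M06-2X/def2-TZVP//B3LYP-D3(BJ)/def2-SVP in the gas phase that comes to 10.8 kcal/mol. The remaining level yields a reaction energy in electronic energy between the minima at the two ends of the path at ωB97M-V/def2-TZVP//B3LYP-D3(BJ)/def2-SVP in the gas phase that comes to 15.7 kcal/mol.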